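The alkene `[CH2:5]=[C:4](C)CC#N` bears a methyl group and a cyanomethyl group on C4, and C5, the other end of its double bond, is a methylene end. In the peracid `[O:3]=[C:2]([O:8][OH:1])c1ccc(Cl)cc1`, O1 carries H1 and is bonded to O8, which sits on the carbonyl carbon C2 with its oxygen O3; a chlorine stands on the benzene ring para to that carbonyl. The step as drawn is `C[C:4](CC#N)=[CH2:5].Clc1ccc([C:2](=[O:3])[O:8][OH:1])cc1>>C[C@@:4]1(CC#N)[CH2:5][O:1]1.Clc1ccc([C:2]([OH:3])=[O:8])cc1`. The step drawn here, read from left to right, is an epoxidation of an alkene by a peracid (the Prilezhaev reaction). On the drawing, C5-O1 and C4-O1 form and H1-O3 forms, while O1-H1 and O1-O8 break. C5-C4 drops to a single bond, C2-O3 drops to a single bond, and O8-C2 rises to a double bond. O1 bridges C4 and C5 in the product `C[C@@]1(CC#N)CO1`, and the acid `O=C(O)c1ccc(Cl)cc1` leaves.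

The forecaster reasoned that the methyl group would donate electrons and help an electrophilic oxygen transfer. The cyano group should withdraw electron density inductively, and the forecaster expected it to raise the barrier somewhat. The chloro substituent should make the peracid a slightly better electrophile and a better leaving group, and it should lower the barrier a little. The forecaster argued that the weak oxygen-oxygen bond and the pi bond would be traded for two strong carbon-oxygen bonds and a carbonyl (mistakenly counted as a gain, since it only replaces the peracid's own carbonyl), so that the step should release much energy.

In what follows, unless something else is named, barriers are counted from the separated molecules and given in electronic energy, in the gas phase, at ωB97M-V/def2-TZVP//B3LYP-D3(BJ)/def2-SVP. The calculation finds a barrier of 22.4 kcal/mol at ωB97M-V/def2-TZVP//B3LYP-D3(BJ)/def2-SVP in the gas phase, in electronic energy, above the separated molecules. The blind forecast of 16.5 kcal/mol for the barrier in electronic energy above the separated molecules at ωB97M-V/def2-TZVP//B3LYP-D3(BJ)/def2-SVP in the gas phase came out 5.9 kcal/mol too low. The minimum at the reactant end of the path gives a second starting point, with a barrier of 27.4 kcal/mol at ωB97M-V/def2-TZVP//B3LYP-D3(BJ)/def2-SVP in the gas phase, in electronic energy, above the complex of the two partners. Counted from the complex of the two partners the barrier in electronic energy at B3LYP-D3(BJ)/def2-SVP in the gas phase is 7.6 kcal/mol higher than counted from the separated molecules. One caution: in a basis of this size each partner borrows the other's basis functions once the two are close, which lowers the complex and the transition state by a few kcal/mol against the separated molecules (basis-set superposition). Next comes the level of theory. The barrier in electronic energy above the separated molecules in the gas phase, always with the saddle point and the minima on both sides as optimised at B3LYP-D3(BJ)/def2-SVP, comes to 11.4 kcal/mol at B3LYP-D3(BJ)/def2-SVP, 13.2 kcal/mol at B3LYP-D3(BJ)/def2-TZVP, 24.1 kcal/mol at M06-2X/6-31G(d), 19.6 kcal/mol at ωB97X-D/6-311+G(d,p) and 22.4 kcal/mol at ωB97M-V/def2-TZVP. Against the level of the geometries, in electronic energy in the gas phase, the change from B3LYP-D3(BJ)/def2-SVP to B3LYP-D3(BJ)/def2-TZVP//B3LYP-D3(BJ)/def2-SVP raises the barrier, counted from the separated molecules, by 1.8 kcal/mol. Then, in electronic energy in the gas phase, the change from B3LYP-D3(BJ)/def2-SVP to M06-2X/6-31G(d)//B3LYP-D3(BJ)/def2-SVP raises the barrier, counted from the separated molecules, by 12.7 kcal/mol. The last comparison is this one: in electronic energy in the gas phase, the change from B3LYP-D3(BJ)/def2-SVP to ωB97X-D/6-311+G(d,p)//B3LYP-D3(BJ)/def2-SVP raises the barrier, counted from the separated molecules, by 8.2 kcal/mol.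

Solvent enters last. At B3LYP-D3(BJ)/def2-SVP, in electronic energy, a conductor-like polarizable continuum model of acetonitrile in place of the gas phase lowers the barrier, counted from the separated molecules, by 1.5 kcal/mol. Turning to the second solvent, at B3LYP-D3(BJ)/def2-SVP, in electronic energy, a conductor-like polarizable continuum model of toluene in place of the gas phase moves the barrier, counted from the separated molecules, by 0.8 kcal/mol: the two values count as about the same. Finally, at B3LYP-D3(BJ)/def2-SVP, in electronic energy, the SMD (solvation model based on density) continuum model of toluene in place of the gas phase moves the barrier, counted from the separated molecules, by 0.1 kcal/mol: the two values count as about the same.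

The path ends with a -57.2 kcal/mol reaction energy at ωB97M-V/def2-TZVP//B3LYP-D3(BJ)/def2-SVP in the gas phase, in electronic energy, between the minima at the two ends of the path. The same minima also carry a -57.3 kcal/mol reaction energy at B3LYP-D3(BJ)/def2-SVP in the gas phase, in electronic energy, between the minima at the two ends of the path. The separate molecules show a -51.9 kcal/mol reaction energy at ωB97M-V/def2-TZVP//B3LYP-D3(BJ)/def2-SVP in the gas phase, in electronic energy, between the separate, relaxed molecules of the two sides. As for the reaction energy, the blind forecast of -52.0 kcal/mol for the reaction energy in electronic energy between the separate, relaxed molecules of the two sides at ωB97M-V/def2-TZVP//B3LYP-D3(BJ)/def2-SVP in the gas phase came out 0.1 kcal/mol too low, which counts as a hit.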